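Begin with the ring of atoms in which the bonds change: `O=[C:3]1[O:4][CH2:7][C@@H:2]1O>>[O:4]=[CH2:7].O=[C:3]=[CH:2]O`. What changes in this step is this: a carbon-carbon bond breaks, a carbon-oxygen bond breaks, a carbon-carbon single bond becomes a double bond and a carbon-oxygen single bond becomes a double bond; the class of this step holds steps that start from one molecule, taken from two public data sets and computed anew, that share one pattern of such changes with it. Of a structure only the changing bonds, and which of them have an atom in common, decide on membership; 9 non-hydrogen atoms is the largest member's size.

What are you looking at on the left? It is a lactone with a ring of four atoms: C3 is bonded to O4, O4 to C7, C7 to C2, and C2 back to C3. What sits on each of these atoms? C3 is the carbonyl carbon of the ester group and carries a doubly bonded oxygen that has no label. O4 is the ring oxygen of that ester group. C7 is a methylene carbon with two hydrogens. C2 is a stereocentre, with one hydrogen and a hydroxyl group. Which bonds of the ring are lost? C2-C7 breaks and O4-C3 breaks, and you can see that these two bonds share no atom. At the saddle point, C2, C3, O4 and C7 form a ring of four atoms. What is new on the right? C7-O4 rises to a double bond, and this gives formaldehyde, a separate molecule in which C7 bears two hydrogens. C2-C3 rises to a double bond, and this gives a ketene, in which C3 bears two double bonds, one to C2 and one to the carbonyl oxygen, while C2 now bears one hydrogen and the hydroxyl group and is a stereocentre no more.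

Both barriers count from the minimum at the reactant end of the path, at B3LYP-D3(BJ)/def2-SVP, with geometries and harmonic frequencies of that level, as an ideal gas at 298.15 K and 1 atm; in this class one molecule passes through the saddle point. Three terms lead from the electronic barrier to the free energy of activation: zero-point energy, thermal enthalpy, and minus the temperature times the entropy, each as a change. In electronic energy the barrier is 54.6 kcal/mol, in free energy 50.5 kcal/mol: this step's correction comes to -4.1 kcal/mol. One molecule keeps its translation and nearly all its rotation: the entropy term alone comes to -1.1 kcal/mol. The class is counted over 90 steps: their median correction is -3.5 kcal/mol, and four in five of them fall between -4.6 kcal/mol and -2.7 kcal/mol; the step told here lies inside that range. To estimate a further step of this class, take 3.5 kcal/mol off its electronic barrier and expect to be within 1.1 kcal/mol, as for at least four in five counted steps. 54.6 kcal/mol less 3.5 kcal/mol leaves 51.1 kcal/mol; computed: 50.5 kcal/mol; the gap, 0.6 kcal/mol, lies inside the margin.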